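`COC(=O)[c:2]1oc(=O)[cH:4][cH:1][cH:8]1.OC[C:3]#[CH:6]`

What happens, bond by bond, when this ring with its ester group meets this small alkyne?

Start with what the drawing shows. In the ring partner, C2 carries the ester group and is bonded to the ring oxygen. C4 stands at the other end of the chain C2, C8, C1, C4; it carries a hydrogen and is bonded to the carbonyl carbon of the ring. C8 and C1 between them each carry a hydrogen. In the other partner, C3 carries the hydroxymethyl group and C6 a hydrogen, and a triple bond joins the two.

The step as drawn is `COC(=O)[c:2]1oc(=O)[cH:4][cH:1][cH:8]1.OC[C:3]#[CH:6]>>COC(=O)[C@@:2]12OC(=O)[C@@H:4]([CH:1]=[CH:8]1)[CH:6]=[C:3]2CO`. The step drawn here, read from left to right, is a Diels-Alder reaction of a 2-pyrone with an alkyne. Two bonds form, C4-C6 and C2-C3. C6-C3 is drawn triple on the left and double on the right, and C1-C8 gains double-bond character.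

Before any number, let us see what a forecaster expected from these structures. The forecaster reasoned that neither partner had groups able to stabilise a zwitterion or a diradical (a mistake, since the ester group can stabilise a radical or a negative charge on C2), so the path should run in one stage. It reasoned that the end with the ester group would be harder to reach, so C4-C6 should change before C2-C3. The forecaster argued that the conjugation of the ring would have to be disrupted and the alkyne bent at both carbons, so the barrier should be higher than for an activated diene and dienophile. The transition state should be central.

Now to the calculation. Energies are given in electronic energy at B3LYP-D3(BJ)/def2-SVP in the gas phase, unless something else is named, and a barrier is counted from the complex of the two partners. Also, the charges are IAO charges and the bond orders are of Wiberg's kind, in the IAO basis.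

Watch C4-C6 and C2-C3 along the way. In the calculation, at 26% of the stretch of the path in which the bonds change the electronic energy at B3LYP-D3(BJ)/def2-SVP in the gas phase is 24.0 kcal/mol above the complex of the two partners, with C4-C6 at 2.31 Å (bond order 0.19), C2-C3 at 2.48 Å (0.15).

Where does the transition state lie? The transition state comes at 41% of the stretch of the path in which the bonds change. The blind forecast that the transition state would be central does not hold: judged by how far the bond changes have come at the transition state, 34% on average (under 40% early, over 60% late), the transition state is early; the per cent of the stretch says where it lies on the way, which is another measure.

How high does the path reach there? The calculation arrives at a barrier of 28.9 kcal/mol in electronic energy above the complex of the two partners at ωB97M-V/def2-TZVP//B3LYP-D3(BJ)/def2-SVP in the gas phase. For the path itself the climb comes out as a barrier of 27.0 kcal/mol in electronic energy above the complex of the two partners at B3LYP-D3(BJ)/def2-SVP in the gas phase. The blind forecast of 27.0 kcal/mol for the barrier in electronic energy above the complex of the two partners at B3LYP-D3(BJ)/def2-SVP in the gas phase was exactly right, which counts as a hit.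

Do the two new bonds change together or one after the other? The blind forecast that C4-C6 would change before C2-C3 along the path has the numbers leaning in its favour: they put C4-C6 ahead, though not by enough on every measure for a firm call.

Now the shape of the path. The forecast that the path would run in one stage holds: the path runs in one stage.

Return to C4-C6 and C2-C3. Further on, at 100% of the stretch of the path in which the bonds change the electronic energy at B3LYP-D3(BJ)/def2-SVP in the gas phase is 17.0 kcal/mol below the complex of the two partners, with C4-C6 at 1.58 Å (bond order 0.95), C2-C3 at 1.67 Å (0.89). At 100% of that stretch the path is not yet at its end: the energy there lies 7.8 kcal/mol above the minimum at the product end of the path. The step has a reaction energy in electronic energy between the minima at the two ends of the path at B3LYP-D3(BJ)/def2-SVP in the gas phase that comes to -24.8 kcal/mol.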